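Question: in `COC[C:6](COC)=[S+:9][O-:3].C[C:2]#[C:8]Br>>COC[C:6]1(COC)[S:9][O:3][C:2](C)=[C:8]1Br`, which bonds have to be made and which broken, between which labelled atoms, and what stands at those atoms?

The step drawn here, read from left to right, is a 1,3-dipolar cycloaddition of a sulfine (a thiocarbonyl oxide) to an alkyne.

C6-C8 and O3-C2 are the two bonds to be made, both new on the product side. C6-S9, a double bond in the sulfine, drops to a single bond. C8-C2 is a triple bond in the alkyne and a double bond in the product. No pair of atoms bonded on the reactant side comes apart. The sulfine is an open-chain molecule: C6 carries two methoxymethyl groups and is double-bonded to S9, S9 bears the formal positive charge, and O3, bonded to S9, bears the formal negative charge. The alkyne has a methyl group on C2 and a bromine atom on C8. The product is a neutral ring of five atoms, drawn in the order C6, S9, O3, C2, C8, with one sulfur, one oxygen and three carbons. In that ring the bromine-bearing carbon C8 is the one joined to C6, and the methyl-bearing carbon C2 is the one joined to O3. The formal charges on S9 and O3 are gone on the product side.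

The comparison is of electronic energies in the gas phase; each reaction energy is taken between the separate, relaxed molecules of the two sides; both levels are run on one set of geometries, from B3LYP-D3(BJ)/def2-SVP. This step's reaction energy is -60.6 kcal/mol at B3LYP/def2-SVP and -69.8 kcal/mol at B3LYP-D3(BJ)/def2-SVP: the reaction energy shifts by -9.2 kcal/mol. In this class, with 679 steps counted, the median shift is -8.7 kcal/mol, with eight of ten between -10.6 kcal/mol and -6.5 kcal/mol; among those counted, this step lies inside that span. As to a further step of the class, take 8.7 kcal/mol off the value at B3LYP/def2-SVP, and the result estimates that step's reaction energy at B3LYP-D3(BJ)/def2-SVP, with a margin of 2.2 kcal/mol, as far as that span reaches from the median; what the margin covers is the shift's spread among the counted steps, not the error of either level. Applied to this step, the rule turns -60.6 kcal/mol into -69.3 kcal/mol (less 8.7 kcal/mol); at B3LYP-D3(BJ)/def2-SVP the calculation gives -69.8 kcal/mol, 0.5 kcal/mol away, inside the margin. The def2-SVP basis is too small for the bonds of oxidised sulfur. This step's reaction energy is better taken from ωB97M-V/def2-TZVP, which on the same geometries gives -59.7 kcal/mol.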